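In `C[C:3](C)=[N+:1]=[N-:2].C/[CH:4]=[N:9]/C>>C[C:3]1(C)[N:1]=[N:2][N:9](C)[C@@H:4]1C` two bonds have to be made, C3-C4 and N2-N9, and no bond is broken outright. C3-N1 drops to a single bond; C4-N9 drops to a single bond as well. The atoms C3, N1, N2, N9 and C4 end up joined in a ring of five. As drawn, from left to right, this step is a 1,3-dipolar cycloaddition of a diazo compound to an imine.

How high is the saddle point on the way from one end of this path to the other? One saddle point can carry several correct numbers, so two further questions come with the first: which kind of energy is quoted, and from which starting point is it counted?

Energies are given in electronic energy at ωB97M-V/def2-TZVP//B3LYP-D3(BJ)/def2-SVP in the gas phase, unless something else is named, and a barrier is counted from the separated molecules. Under that convention the calculation finds an 18.2 kcal/mol barrier in electronic energy above the separated molecules at ωB97M-V/def2-TZVP//B3LYP-D3(BJ)/def2-SVP in the gas phase. Vibrations enter next, beginning with their zero-point contribution, and the same saddle point carries a 20.0 kcal/mol barrier in electronic energy with zero-point energy above the separated molecules at ωB97M-V/def2-TZVP//B3LYP-D3(BJ)/def2-SVP in the gas phase. Passing on to enthalpy, the step shows an 18.9 kcal/mol barrier in enthalpy above the separated molecules at ωB97M-V/def2-TZVP//B3LYP-D3(BJ)/def2-SVP in the gas phase. Free energy is the next kind, and there the calculation places a 33.1 kcal/mol barrier in free energy (harmonic, 1 atm) above the separated molecules at ωB97M-V/def2-TZVP//B3LYP-D3(BJ)/def2-SVP in the gas phase.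

The treatment of low modes after Grimme puts the entropy of each vibration between that of a harmonic oscillator and that of a free rotor, the softer the vibration the closer to the rotor, while zero-point energy and enthalpy stay harmonic. Handled that way, the step comes out with a 33.3 kcal/mol barrier in free energy (low modes after Grimme, 1 atm) above the separated molecules at ωB97M-V/def2-TZVP//B3LYP-D3(BJ)/def2-SVP in the gas phase. The standard state remains to be changed. With the harmonic treatment the new standard state brings a 31.2 kcal/mol barrier in free energy (harmonic, 1 M) above the separated molecules at ωB97M-V/def2-TZVP//B3LYP-D3(BJ)/def2-SVP in the gas phase. With the low modes after Grimme it brings a 31.4 kcal/mol barrier in free energy (low modes after Grimme, 1 M) above the separated molecules at ωB97M-V/def2-TZVP//B3LYP-D3(BJ)/def2-SVP in the gas phase.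

So far every figure has been counted from the separated molecules. The two partners also form a complex, and that minimum is a starting point of its own. From that complex the saddle point carries a 21.1 kcal/mol barrier in electronic energy above the complex of the two partners at ωB97M-V/def2-TZVP//B3LYP-D3(BJ)/def2-SVP in the gas phase. For free energy with low modes after Grimme, the same starting point yields a 25.5 kcal/mol barrier in free energy (low modes after Grimme, 1 atm) above the complex of the two partners at ωB97M-V/def2-TZVP//B3LYP-D3(BJ)/def2-SVP in the gas phase.

Where does the step lead? Its product is `C[C@H:4]1[N:9](C)[N:2]=[N:1][C:3]1(C)C`, the ring with two methyl groups on C3 and one each on C4 and N9. The step has a reaction energy in electronic energy between the minima at the two ends of the path at B3LYP-D3(BJ)/def2-SVP in the gas phase that comes to -24.1 kcal/mol. It also has a reaction energy in electronic energy between the minima at the two ends of the path at ωB97M-V/def2-TZVP//B3LYP-D3(BJ)/def2-SVP in the gas phase that comes to -29.6 kcal/mol.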